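Let us start with what the forecaster had in front of it: the structures, the bonds that change, the level and the medium. It had no number from the calculation, no energy, no length and no charge. So we put on the board only what it could see, and we take our time over the drawing.

The step as drawn is `C/[C:4](c1cccc(Cl)c1)=[S+:7]\[O-:3].FC(F)(F)[C:5]#[CH:8]>>C[C@:4]1(c2cccc(Cl)c2)[S:7][O:3][C:5](C(F)(F)F)=[CH:8]1`. As drawn, from left to right, this step is a 1,3-dipolar cycloaddition of a sulfine (a thiocarbonyl oxide) to an alkyne. Partner A is `C/[C:4](=[S+:7]\[O-:3])c1cccc(Cl)c1`, which bears O3, C4 and S7, and partner B is `[CH:8]#[C:5]C(F)(F)F`, which bears C5 and C8.

Let us read the drawing atom by atom. C4 carries a methyl group and a meta-chlorophenyl ring and is doubly bonded to S7. S7 bears a formal positive charge, and O3 on it bears a formal negative charge. In the alkyne, C5 carries the trifluoromethyl group and C8 carries a hydrogen. The product is a ring of five atoms, running C4, S7, O3, C5, C8 and back to C4. Two bonds form, C4-C8 and O3-C5. On the drawing, C4-S7 drops to a single bond, and the triple bond C8-C5 ends as a double bond.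

From these structures alone, one would expect two effects to pull on the barrier. The forecaster reasoned that the trifluoromethyl group should lower the alkyne orbitals and activate the alkyne. It expected the conjugation of the dipole with the aryl ring to be lost as C4 pyramidalizes, at a cost in energy. The forecaster judged that a sulfine would be a rather weak dipole, and that the barrier should reflect this.

The forecaster then turned to the two new contacts. It reasoned that C4-C8 would be the more developed of the two, since the terminal alkyne carbon would gain the most stabilization. It expected O3-C5 to stay longer, since oxygen would be the harder terminus and the trifluoromethyl group would shield C5. The forecaster concluded that a strongly exothermic ring closure should put the transition state at a central position between reactant and product.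

Now we open the calculation and go through the same questions, geometry before energy. The path runs in one stage, and the saddle point has a single imaginary frequency of 440i cm-1.

Take the carbon-carbon contact on the board: the optimised structure has a C4-C8 distance of 2.25 Å at the transition state. The forecast of 2.25 Å for C4-C8 came out exactly right, which counts as a hit. At the oxygen end of the dipole, the same structure has an O3-C5 distance of 2.08 Å. The forecast of 2.35 Å for O3-C5 came out 0.27 Å too long. The closed ring gives us a yardstick for both contacts, with a C4-C8 distance of 1.52 Å at the product end of the path and an O3-C5 distance of 1.35 Å.

Distances alone leave open how much bonding is there, so we ask the electrons. The bond orders are of Wiberg's kind, in the IAO basis and the charges are IAO charges, at B3LYP-D3(BJ)/def2-SVP. The saddle point has C4-C8 with a bond order of 0.32 at the transition state and O3-C5 with a bond order of 0.31. In the old framework of the two molecules we read C4-S7 with a bond order of 1.26, C8-C5 with a bond order of 2.48 and S7-O3 with a bond order of 1.15. Measured along the whole path, C4-C8 has covered 32% of the way to its product bond order, and O3-C5 has covered 28% of the way to its product bond order. On average the two forming bonds stand at 30% of their change in bond order. The blind forecast that the transition state would be central does not hold: the transition state is early.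

What passes between the two molecules at this point? Partner A has given up 0.04 e of charge at the transition state, and partner B has taken up 0.04 e of charge at the transition state. Next we write the frontier levels of the pair on the board. The gap from the HOMO of partner A to the LUMO of partner B at B3LYP-D3(BJ)/def2-SVP, 6.0 eV, is smaller than the gap from the HOMO of partner B to the LUMO of partner A at B3LYP-D3(BJ)/def2-SVP, 6.3 eV.

That brings us to energies, and we fix the convention before writing any of them down. Barriers are counted from the separated molecules; unless something else is named they are given in enthalpy, in the gas phase, at ωB97M-V/def2-TZVP//B3LYP-D3(BJ)/def2-SVP. Bending the two molecules into the saddle geometry comes at a price. The electronic distortion energy of partner B at B3LYP-D3(BJ)/def2-SVP in the gas phase, 10.1 kcal/mol, is smaller than that of partner A, 13.2 kcal/mol. Against that price stands an electronic interaction energy of -12.7 kcal/mol between the two distorted partners at the transition state at B3LYP-D3(BJ)/def2-SVP in the gas phase. For the step as a whole, from one side of the drawing to the other, we write down a reaction energy in enthalpy between the separate, relaxed molecules of the two sides at ωB97M-V/def2-TZVP//B3LYP-D3(BJ)/def2-SVP in the gas phase that comes to -48.9 kcal/mol.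

Last on the board comes the climb itself. The barrier in enthalpy above the separated molecules in the gas phase, always with the saddle point and the minima on both sides as optimised at B3LYP-D3(BJ)/def2-SVP, comes to 10.9 kcal/mol at B3LYP-D3(BJ)/def2-SVP, 18.9 kcal/mol at B3LYP/6-31G(d), 10.1 kcal/mol at PBE0-D3(BJ)/def2-SVP, 18.2 kcal/mol at ωB97X-D/6-311+G(d,p) and 19.9 kcal/mol at ωB97M-V/def2-TZVP. The blind forecast of 24.0 kcal/mol for the barrier in enthalpy above the separated molecules at ωB97M-V/def2-TZVP//B3LYP-D3(BJ)/def2-SVP in the gas phase came out 4.1 kcal/mol too high.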